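Look at what sits on the reacting atoms in `CCC(=O)/[C:3]([CH3:9])=[CH:1]/[CH:7]=[N:8]/C>>CCC(=O)[C:3](=[CH2:9])/[CH:1]=[CH:7]\[NH:8]C`. C9 is a methyl carbon on C3, C3 also carries an ethyl ketone group, and N8 is an imine nitrogen with a methyl group of its own. The chain between them runs through C1 and C7, each with one hydrogen.

What has to change? The H9-C9 bond breaks and the H9-N8 bond forms. C9-C3 rises to a double bond, C3-C1 drops to a single bond, C1-C7 rises to a double bond, and C7-N8 drops to a single bond.

The step drawn here, read from left to right, is a [1,5] sigmatropic shift of hydrogen from a methyl group, cis to the imine carbon and facing the lone pair of nitrogen, to the nitrogen of a 1-azadiene, giving a dienamine.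

How high is the climb? The forecaster reasoned that the hydrogen must be carried between two atoms that start far apart. It expected the chain to have to fold into a ring while the methyl group rotates into place. The forecaster argued that the lone pair on N8 should help receive the hydrogen. The ketone on C3 would pull electron density out of the chain, which should give the leaving hydrogen no help.

And where should the step end? The forecaster thought that an imine turning into an enamine would normally cost a little energy. The forecaster mistakenly expected the lone pair on N8 to push through C7, C1 and C3 into the carbonyl and so bring real stabilization, but in the product that push reaches C1 and C9, not the cross-conjugated carbonyl. It expected the methylene end on C3 to cost a bit. The forecaster concluded that the step would run downhill on balance.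

Time to put energies on the step. Unless something else is named, an energy here is an electronic energy at ωB97M-V/def2-TZVP on geometries from B3LYP-D3(BJ)/def2-SVP in the gas phase and a barrier is counted from the reactant at its lowest located minimum. For this step the calculation finds a 31.8 kcal/mol barrier in electronic energy above the reactant at its lowest located minimum at ωB97M-V/def2-TZVP//B3LYP-D3(BJ)/def2-SVP in the gas phase.

The blind forecast of 33.0 kcal/mol for the barrier in electronic energy above the reactant at its lowest located minimum at ωB97M-V/def2-TZVP//B3LYP-D3(BJ)/def2-SVP in the gas phase was 1.2 kcal/mol too high, which counts as a hit.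

But is that the only barrier you can quote? With zero-point energy included, you read a 28.8 kcal/mol barrier in electronic energy with zero-point energy above the reactant at its lowest located minimum at ωB97M-V/def2-TZVP//B3LYP-D3(BJ)/def2-SVP in the gas phase. Enthalpy brings a 28.2 kcal/mol barrier in enthalpy above the reactant at its lowest located minimum at ωB97M-V/def2-TZVP//B3LYP-D3(BJ)/def2-SVP in the gas phase.

Next comes the quantity that enters the rate constant of the step.

Here you have a 29.6 kcal/mol barrier in free energy (harmonic, 1 atm) above the reactant at its lowest located minimum at ωB97M-V/def2-TZVP//B3LYP-D3(BJ)/def2-SVP in the gas phase. The low modes after Grimme give a 29.6 kcal/mol barrier in free energy (low modes after Grimme, 1 atm) above the reactant at its lowest located minimum at ωB97M-V/def2-TZVP//B3LYP-D3(BJ)/def2-SVP in the gas phase. The other standard state gives a 29.6 kcal/mol barrier in free energy (harmonic, 1 M) above the reactant at its lowest located minimum at ωB97M-V/def2-TZVP//B3LYP-D3(BJ)/def2-SVP in the gas phase. With both treatments you reach a 29.6 kcal/mol barrier in free energy (low modes after Grimme, 1 M) above the reactant at its lowest located minimum at ωB97M-V/def2-TZVP//B3LYP-D3(BJ)/def2-SVP in the gas phase.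

What if you keep the geometries and change the level?

One set of structures, the saddle point and the minima on both sides as optimised at B3LYP-D3(BJ)/def2-SVP, gives a barrier in electronic energy above the reactant at its lowest located minimum in the gas phase of 26.9 kcal/mol at B3LYP-D3(BJ)/def2-SVP, 30.1 kcal/mol at B3LYP-D3(BJ)/def2-TZVP, 32.3 kcal/mol at M06-2X/6-31G(d), 31.0 kcal/mol at ωB97X-D/6-311+G(d,p) and 31.8 kcal/mol at ωB97M-V/def2-TZVP. Set against the geometry's own level, in electronic energy in the gas phase, the change from B3LYP-D3(BJ)/def2-SVP to B3LYP-D3(BJ)/def2-TZVP//B3LYP-D3(BJ)/def2-SVP raises the barrier, counted from the reactant at its lowest located minimum, by 3.2 kcal/mol. Next, in electronic energy in the gas phase, the change from B3LYP-D3(BJ)/def2-SVP to ωB97X-D/6-311+G(d,p)//B3LYP-D3(BJ)/def2-SVP raises the barrier, counted from the reactant at its lowest located minimum, by 4.1 kcal/mol. Likewise, in electronic energy in the gas phase, the change from B3LYP-D3(BJ)/def2-SVP to M06-2X/6-31G(d)//B3LYP-D3(BJ)/def2-SVP raises the barrier, counted from the reactant at its lowest located minimum, by 5.4 kcal/mol.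

Where does the step lead, then? The path ends with a reaction energy of 3.5 kcal/mol in electronic energy between the minima at the two ends of the path at B3LYP-D3(BJ)/def2-SVP in the gas phase. You then read a reaction energy of 3.9 kcal/mol in electronic energy between the minima at the two ends of the path at ωB97M-V/def2-TZVP//B3LYP-D3(BJ)/def2-SVP in the gas phase. The calculation also has a reaction energy of 5.2 kcal/mol in electronic energy between the reactant and the product, each at its lowest located minimum at ωB97M-V/def2-TZVP//B3LYP-D3(BJ)/def2-SVP in the gas phase. The blind forecast of -3.0 kcal/mol for the reaction energy in electronic energy between the reactant and the product, each at its lowest located minimum at ωB97M-V/def2-TZVP//B3LYP-D3(BJ)/def2-SVP in the gas phase was 8.2 kcal/mol too low.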